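I start with what is drawn. The diene is `Br[c:8]1[cH:2][cH:9]o[cH:6]1`. It is a five-membered ring with one oxygen in it. Bromine sits on C8. C8 is an inner carbon of the diene, and it stands next to the end carbon C6. The other end carbon is C9, which carries hydrogen and stands next to C2. Both end carbons touch the ring oxygen.

The other molecule is `O=[N+]([O-])/[CH:7]=[CH:4]/C1CC1`. Its double bond is C7-C4. The nitro group sits on C7. The cyclopropyl group sits on C4. The two ends of that double bond carry different groups, so there is a fork.

I write one path down as drawn: `Br[c:8]1[cH:2][cH:9]o[cH:6]1.O=[N+]([O-])/[CH:7]=[CH:4]/C1CC1>>O=[N+]([O-])[C@@H:7]1[C@@H:9]2O[C@@H:6]([C:8](Br)=[CH:2]2)[C@H:4]1C1CC1`. That is the exo para path. The new bonds are C9-C7 and C6-C4. C7-C4 drops to a single bond. C2-C8 rises to a double bond. C9-C2 and C8-C6 each drop to a single bond. The ring oxygen ends up bridging C9 and C6.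

The rival pairing swaps the ends. There C9-C4 forms and C6-C7 forms, and that pairing carries the name meta. Each pairing comes as exo and as endo, named by the nitro group. That makes four paths from the same two molecules. In all four the reacting atoms form a ring of six atoms.

A forecaster looked at these structures blind. The forecaster reasoned that the nitro group would put the largest lobe of the empty orbital on C4. It reasoned that bromine on C8 would enlarge the filled-orbital lobe on C6. The forecaster judged that matching those lobes would mean forming C6-C4 and C9-C7. The forecaster thought that the meta pairing would mismatch the lobes and bring nitro close to bromine. It expected that both para paths would have barriers below both meta paths. The forecaster reasoned that an endo nitro group would interact with the developing density of the diene. It thought that this overlap would lower the barrier. The forecaster expected that endo would lie below exo within each pairing. The full expected sequence would run from endo para through exo para and endo meta to exo meta.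

Now the barriers. Energies are given in electronic energy at ωB97M-V/def2-TZVP//B3LYP-D3(BJ)/def2-SVP in the gas phase and a barrier is counted from the separated molecules, unless something else is named. The blind forecast that the barriers would rise in the order the endo para path, the exo para path, the endo meta path and the exo meta path holds as far as the calculation tells them apart: in rising order of the barrier in electronic energy above the separated molecules at ωB97M-V/def2-TZVP//B3LYP-D3(BJ)/def2-SVP in the gas phase: the endo para path, 17.2 kcal/mol; the endo meta path, 18.8 kcal/mol, and the exo para path, 19.2 kcal/mol, and the exo meta path, 19.6 kcal/mol, about the same.

Next I walk each path to its saddle point. By bond order is meant the Wiberg bond order in the IAO basis, at B3LYP-D3(BJ)/def2-SVP.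

I take exo para. C9-C7 at the transition state of the exo para path, 2.24 Å, is longer than C6-C4, 2.00 Å. C9-C7 has made 37% of its change in bond order at the transition state of the exo para path, and C6-C4 has made 54% of its change in bond order. At the transition state of the exo para path, C9-C7 is less advanced than C6-C4.

Then endo para. C9-C7 at the transition state of the endo para path, 2.33 Å, is longer than C6-C4, 1.95 Å. C9-C7 has made 33% of its change in bond order at the transition state of the endo para path, and C6-C4 has made 56% of its change in bond order. At the transition state of the endo para path, C6-C4 is further along than C9-C7.

Now the swapped pairing, with exo meta up. C9-C4 at the transition state of the exo meta path, 2.05 Å, is shorter than C6-C7, 2.16 Å. C9-C4 has made 51% of its change in bond order at the transition state of the exo meta path, and C6-C7 has made 41% of its change in bond order.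

Endo meta comes next. C6-C7 at the transition state of the endo meta path, 2.28 Å, is longer than C9-C4, 1.97 Å. C9-C4 has made 55% of its change in bond order at the transition state of the endo meta path, and C6-C7 has made 36% of its change in bond order.

Where does each saddle point sit along its path? The transition state is central in all four paths.

I set the two endo paths side by side. The endo para path is favoured over the endo meta path, of the paths computed. In the calculation, the barrier in electronic energy above the separated molecules at ωB97M-V/def2-TZVP//B3LYP-D3(BJ)/def2-SVP in the gas phase of the endo meta path lies 1.6 kcal/mol above that of the endo para path.

I turn to the exo para path. Here the barrier in electronic energy above the separated molecules at ωB97M-V/def2-TZVP//B3LYP-D3(BJ)/def2-SVP in the gas phase of the endo para path lies 2.0 kcal/mol below that of the exo para path.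

The exo meta path is the remaining one. Here the barrier in electronic energy above the separated molecules at ωB97M-V/def2-TZVP//B3LYP-D3(BJ)/def2-SVP in the gas phase of the endo para path lies 2.4 kcal/mol below that of the exo meta path.

Across all four paths I have a range of 2.4 kcal/mol between the lowest and the highest value of the barrier in electronic energy above the separated molecules at ωB97M-V/def2-TZVP//B3LYP-D3(BJ)/def2-SVP in the gas phase in the series.

That leaves the products. The exo para path has a reaction energy on the exo para path of -15.8 kcal/mol in electronic energy between the separate, relaxed molecules of the two sides at ωB97M-V/def2-TZVP//B3LYP-D3(BJ)/def2-SVP in the gas phase. The endo para path has a reaction energy on the endo para path of -16.4 kcal/mol in electronic energy between the separate, relaxed molecules of the two sides at ωB97M-V/def2-TZVP//B3LYP-D3(BJ)/def2-SVP in the gas phase. The exo meta path shows a reaction energy on the exo meta path of -15.4 kcal/mol in electronic energy between the separate, relaxed molecules of the two sides at ωB97M-V/def2-TZVP//B3LYP-D3(BJ)/def2-SVP in the gas phase. The endo meta path shows a reaction energy on the endo meta path of -15.0 kcal/mol in electronic energy between the separate, relaxed molecules of the two sides at ωB97M-V/def2-TZVP//B3LYP-D3(BJ)/def2-SVP in the gas phase.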